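`CC1(O)N[C:2](C)(C)[CH:1]1[OH:6]`

The bonds at issue, C2-H6, O6-H6 and C2-C1, are named by the labels of the drawn reaction, `CC1(O)N[C:2](C)(C)[CH:1]1[OH:6]>>CC(O)(N[CH:2](C)C)[CH:1]=[O:6]`. In this step, as in every member of its class, a carbon-hydrogen bond forms, a carbon-carbon bond breaks, a hydrogen-oxygen bond breaks and a carbon-oxygen single bond becomes a double bond; the members are steps that start from one molecule, all from two public data sets and recomputed here. The class takes in which changing bonds share an atom and leaves out all else in a structure; in size the members go up to 10 non-hydrogen atoms. The reactant `C[C:2]1(C)NC(C)(O)[CH:1]1[OH:6]` is a saturated four-membered ring, an azetidine, with one nitrogen and three carbons. The ring nitrogen bears one hydrogen and stands between C2 and a ring carbon that carries a methyl group and a hydroxyl group. C2 carries two methyl groups and is bonded to C1. C1 is bonded to that methyl- and hydroxyl-bearing carbon, and it carries one hydrogen and a second hydroxyl group, with oxygen O6 and hydrogen H6. In the step, O6-H6 breaks and C2-H6 forms. C2-C1 breaks, which opens the ring, and C1-O6 rises to a double bond. At the saddle point the reacting atoms C2, C1, O6 and H6 form a ring of four atoms. The product `C[CH:2](C)NC(C)(O)[CH:1]=[O:6]` is an open chain: C2 now bears the former H6 and is the central carbon of an isopropyl group on the nitrogen, and C1 is the carbon of an aldehyde group with O6 as its oxygen, attached to the carbon with the methyl and hydroxyl groups. The two barriers told here count from the minimum at the reactant end of the path; in this class one molecule passes through the saddle point; all at B3LYP-D3(BJ)/def2-SVP, geometries and harmonic frequencies too, as an ideal gas at 298.15 K and 1 atm. A Gibbs free energy of activation adds to the electronic barrier the changes in zero-point energy, thermal enthalpy and, times minus the temperature, entropy. A correction of -4.4 kcal/mol leads from this step's barrier of 77.5 kcal/mol in electronic energy to 73.1 kcal/mol in free energy. A lone molecule gives up neither its translation nor much of its rotation on the way up, so the entropy term stays small: -0.3 kcal/mol. Over 191 counted steps of the class: a median correction of -5.2 kcal/mol, -6.4 kcal/mol to -3.9 kcal/mol for four in five; this step's correction lies inside that range. For a further step of the class: its electronic barrier less 5.2 kcal/mol, margin 1.3 kcal/mol: enough in at least four of five counted steps. What the median correction gives here, 72.3 kcal/mol, misses the computed 73.1 kcal/mol by 0.8 kcal/mol: inside the margin.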